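Which bonds have to be made and broken in `COC(=O)c1ccc([C:3]2=[CH:4][CH2:2][S:8][CH:5]=[CH:7]2)cc1>>COC(=O)c1ccc(/[C:3]([CH:4]=[CH2:2])=[CH:7]/[CH:5]=[S:8])cc1`? S8-C2 breaks. No pair of atoms that stand apart in the ring is joined. S8-C5 rises to a double bond. C2-C4 rises to a double bond. C3-C7 rises to a double bond. C4-C3 drops to a single bond. C7-C5 drops to a single bond. The benzene ring with the ester group stands on C3 and keeps its place there on both sides of the arrow.

As drawn, from left to right, this step is a six-electron ring opening of a 2H-thiopyran, in which the bond from sulfur to the saturated ring carbon breaks, to an open-chain thiocarbonyl compound with a cis middle double bond.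

What has to be known about this change? How high does the saddle point stand above the reactant? Does that height depend on the kind of energy quoted? Does it move with the level of theory, and with a medium around the molecule?

Any height needs a convention. The level is ωB97M-V/def2-TZVP//B3LYP-D3(BJ)/def2-SVP in the gas phase and the energies are given in electronic energy, unless something else is named; a barrier is counted from the reactant at its lowest located minimum. On that footing, the calculation finds a barrier in electronic energy above the reactant at its lowest located minimum at ωB97M-V/def2-TZVP//B3LYP-D3(BJ)/def2-SVP in the gas phase that comes to 31.0 kcal/mol.

But is a bare electronic energy the right thing to quote? With zero-point energy included, the saddle point stands at a barrier in electronic energy with zero-point energy above the reactant at its lowest located minimum at ωB97M-V/def2-TZVP//B3LYP-D3(BJ)/def2-SVP in the gas phase that comes to 29.7 kcal/mol. What about the enthalpy? For that kind of energy the path has a barrier in enthalpy above the reactant at its lowest located minimum at ωB97M-V/def2-TZVP//B3LYP-D3(BJ)/def2-SVP in the gas phase that comes to 29.8 kcal/mol.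

The free energy of activation is the difference in Gibbs free energy between the saddle point and the reactant, the quantity that transition-state theory ties to the rate of a step.

For this step it appears as a barrier in free energy (harmonic, 1 atm) above the reactant at its lowest located minimum at ωB97M-V/def2-TZVP//B3LYP-D3(BJ)/def2-SVP in the gas phase that comes to 29.5 kcal/mol. Does the treatment of the low modes matter? Their correction gives a barrier in free energy (low modes after Grimme, 1 atm) above the reactant at its lowest located minimum at ωB97M-V/def2-TZVP//B3LYP-D3(BJ)/def2-SVP in the gas phase that comes to 29.6 kcal/mol. What remains is the standard state. The harmonic treatment then gives a barrier in free energy (harmonic, 1 M) above the reactant at its lowest located minimum at ωB97M-V/def2-TZVP//B3LYP-D3(BJ)/def2-SVP in the gas phase that comes to 29.5 kcal/mol. The low-mode treatment gives a barrier in free energy (low modes after Grimme, 1 M) above the reactant at its lowest located minimum at ωB97M-V/def2-TZVP//B3LYP-D3(BJ)/def2-SVP in the gas phase that comes to 29.6 kcal/mol.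

Each of these numbers rests on a single level, and the same geometries can be put to others. The barrier in electronic energy above the reactant at its lowest located minimum in the gas phase, always with the saddle point and the minima on both sides as optimised at B3LYP-D3(BJ)/def2-SVP, comes to 23.0 kcal/mol at B3LYP-D3(BJ)/def2-SVP, 27.4 kcal/mol at PBE0-D3(BJ)/def2-SVP, 29.3 kcal/mol at ωB97X-D/def2-SVP and 31.0 kcal/mol at ωB97M-V/def2-TZVP. What does each change amount to against the geometry's own level? In electronic energy in the gas phase, the change from B3LYP-D3(BJ)/def2-SVP to PBE0-D3(BJ)/def2-SVP//B3LYP-D3(BJ)/def2-SVP raises the barrier, counted from the reactant at its lowest located minimum, by 4.4 kcal/mol. In electronic energy in the gas phase, the change from B3LYP-D3(BJ)/def2-SVP to ωB97X-D/def2-SVP//B3LYP-D3(BJ)/def2-SVP raises the barrier, counted from the reactant at its lowest located minimum, by 6.3 kcal/mol.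

One last question concerns the medium: does a continuum around the molecule move the barrier? Going from the gas phase to a conductor-like polarizable continuum model of acetonitrile at B3LYP-D3(BJ)/def2-SVP, in electronic energy, moves the barrier, counted from the reactant at its lowest located minimum, by 0.1 kcal/mol, which counts as about the same. Going from the gas phase to the SMD (solvation model based on density) continuum model of acetonitrile at B3LYP-D3(BJ)/def2-SVP, in electronic energy, moves the barrier, counted from the reactant at its lowest located minimum, by 0.2 kcal/mol, which counts as about the same. Going from the gas phase to a conductor-like polarizable continuum model of toluene at B3LYP-D3(BJ)/def2-SVP, in electronic energy, moves the barrier, counted from the reactant at its lowest located minimum, by 0.1 kcal/mol, which counts as about the same. Going from the gas phase to the SMD (solvation model based on density) continuum model of toluene at B3LYP-D3(BJ)/def2-SVP, in electronic energy, moves the barrier, counted from the reactant at its lowest located minimum, by 0.1 kcal/mol, which counts as about the same.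

Where does the step lead? The step carries a 21.3 kcal/mol reaction energy in electronic energy between the minima at the two ends of the path at B3LYP-D3(BJ)/def2-SVP in the gas phase. The path ends with a 26.9 kcal/mol reaction energy in electronic energy between the minima at the two ends of the path at ωB97M-V/def2-TZVP//B3LYP-D3(BJ)/def2-SVP in the gas phase.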